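`C/[C:6]([CH:9]=O)=[C:3](/C)N`

A ring of four atoms, C3, C6, C9 and H9, is where the bonds change at the saddle point of the step `C/[C:6]([CH:9]=O)=[C:3](/C)N>>C[C:6](=[C:9]=O)[CH:3](C)N`. A class here gathers steps in which the same bonds change; in this step a carbon-hydrogen bond forms, a carbon-hydrogen bond breaks, a carbon-carbon single bond becomes a double bond and a carbon-carbon double bond becomes a single bond; its fellow members are steps that start from one molecule, from a public data set, recomputed here. In the steps of one class the same bonds change and the same ones share an atom; the members have at most 8 non-hydrogen atoms. The reactant is an unsaturated aldehyde, its C3-C6 double bond joined directly to the aldehyde carbon C9. C9 bears H9 and a doubly bonded oxygen. Beyond the chain, C6 bears a methyl group, and C3 bears a methyl group and an amino group. As drawn, the two methyl groups stand on opposite sides of the double bond, and so do the amino group and C9. C6, the middle atom of the chain C3, C6, C9, holds both of the carbon-carbon bonds that change. H9 leaves C9 and attaches to C3, the carbon across C6 from it: C3-H9 forms and C9-H9 breaks. In the same step C6-C9 rises to a double bond and C3-C6 drops to a single bond. The product is a ketene: C9 now bears no hydrogen and stands doubly bonded to both C6 and the oxygen. C3 is now a saturated carbon holding the former H9, its methyl group, its amino group and C6: four different substituents, drawn with no configuration. The two barriers are taken from the minimum at the reactant end of the path; one level serves throughout, B3LYP-D3(BJ)/def2-SVP, for geometries and harmonic frequencies too; free energies are for an ideal gas at 1 atm, 298.15 K; in this class one molecule passes through the saddle point. A free energy of activation holds more than the electronic barrier: the changes in zero-point energy and thermal enthalpy, and the entropy change times minus the temperature. This step's barrier is 59.1 kcal/mol in electronic energy and 56.4 kcal/mol in free energy: a correction of -2.7 kcal/mol. Among 194 steps of this class the correction runs from -4.5 kcal/mol to -2.9 kcal/mol in four cases of five, with -3.8 kcal/mol as its median; the step told here lies over that range. With 3.8 kcal/mol taken off, the electronic barrier met the barrier in free energy within 0.9 kcal/mol in at least four of five counted steps; the same serves for a further step of the class. Here: 55.3 kcal/mol with the median correction, 56.4 kcal/mol by the calculation: 1.1 kcal/mol apart, outside the margin.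

How often such an estimate holds was counted on some computed cases of the class; for further cases it may hold less often.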